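Looking at `N#C[C@H:7]1C[N:8]=[CH:5]N1` going to `[N-]=C=[C:7]1C[NH:8][CH+:5]N1`, the forecaster thought at once of a hydrogen moving inside the five-membered ring. Let us put that on the board. H7 sits on C7, the ring carbon that carries the cyano group. N8 is the ring nitrogen drawn with a double bond to C5, and one methylene carbon stands between C7 and N8. In the step C7-H7 breaks and N8-H7 forms. The drawn product carries a negative formal charge on the nitrogen of the former cyano group and a positive formal charge on C5.

What would one make of that without a computer? The forecaster reasoned that a product with separated charges should lie high above the reactant when no medium surrounds it. It reasoned that the transition state should therefore sit on the product side. For the lengths it expected the bond from H7 to nitrogen to be close to made, and it expected the bond from H7 to carbon to be stretched beyond its normal value. On the barrier, the forecaster argued that the cyano group should ease the removal of H7 as a proton and that the ring nitrogen should be a reasonable acceptor. It also argued that the geometry would be the difficulty. The forecaster pictured the hydrogen crossing between two atoms that are not bonded to each other, in a four-centred arrangement with poor overlap. It concluded that such a shift would already be costly by itself and that the high-lying product would add to the cost.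

Now we turn to the calculation, geometry before energy. The reacting atoms form a ring of four atoms at the saddle point, and the path has a single stage. We start from C7-H7 at 1.11 Å at the reactant end of the path, and the path ends with N8-H7 at 1.01 Å at the product end of the path. Between these, the calculation gives lengths of 1.40 Å for N8-H7 and 1.61 Å for C7-H7 at the transition state. The motion at this point has a single imaginary frequency of 1623i cm-1.

How far have the bonds changed there? A word on definitions: bond orders are Wiberg bond orders in the IAO basis and charges are IAO charges, at B3LYP-D3(BJ)/def2-SVP. The calculation gives N8-H7 with a bond order of 0.46 at the transition state and C7-H7 with a bond order of 0.40. As a single figure for both, the two forming and breaking bonds have made 54% of their change in bond order on average. The neighbouring bond takes part as well, and the calculation gives N8-C5 with a bond order of 1.38. For the hydrogen in flight the calculation gives a charge of 0.15 e on H7 at the reactant end of the path and then a charge of 0.14 e on H7 at the transition state.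

Now we need the energies, and the convention is this: barriers are counted from the minimum at the reactant end of the path; unless something else is named they are given in electronic energy, in the gas phase, at ωB97M-V/def2-TZVP//B3LYP-D3(BJ)/def2-SVP. The calculation gives a reaction energy of 35.4 kcal/mol in electronic energy between the minima at the two ends of the path at ωB97M-V/def2-TZVP//B3LYP-D3(BJ)/def2-SVP in the gas phase. For the climb itself it gives a 67.3 kcal/mol barrier in electronic energy above the minimum at the reactant end of the path at ωB97M-V/def2-TZVP//B3LYP-D3(BJ)/def2-SVP in the gas phase.

We can now go down the list of guesses, one at a time. On the place of the saddle point along the path, the blind forecast that the transition state would be late does not hold: the transition state is central. On the bond to nitrogen, the blind forecast of 1.28 Å for N8-H7 at the transition state came out 0.12 Å too short, which counts as a hit. On the bond to carbon, the forecast of 1.45 Å for C7-H7 came out 0.16 Å too short. On the energy, the blind forecast of 62.0 kcal/mol for the barrier in electronic energy above the minimum at the reactant end of the path at ωB97M-V/def2-TZVP//B3LYP-D3(BJ)/def2-SVP in the gas phase came out 5.3 kcal/mol too low.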